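Four bonds change in `O=[C:1]=[CH:7]Br.C1CC1[CH:2]=[O:4]>>O=[C:1]1[C@@H:7](Br)[C@H:2](C2CC2)[O:4]1`: C7-C2 forms, C1-O4 forms, C7-C1 drops to a single bond and C2-O4 drops to a single bond. The partners are a ketene, `O=[C:1]=[CH:7]Br`, and an aldehyde, `[O:4]=[CH:2]C1CC1`. In the ketene, C1 stands between its own oxygen and C7, with a double bond to each, and C7 carries the bromine and one hydrogen. In the aldehyde, C2 carries one hydrogen, the cyclopropyl group and the double bond to O4. Each partner therefore brings one double bond to the reaction: C7-C1 from the ketene, C2-O4 from the aldehyde. The new bonds pair carbon C7 with carbon C2 and carbon C1 with oxygen O4, so the four atoms C1, C7, C2 and O4 close a ring. The product `O=[C:1]1[O:4][C@@H:2](C2CC2)[C@@H:7]1Br` is a β-lactone: a four-membered ring of three carbons and one oxygen, with C1 as its carbonyl carbon. The oxygen that the ketene brings stays on C1 as the carbonyl oxygen, and its double bond to C1 stays too. C1 has two neighbours in the ketene and three in the product: its own oxygen, C7 and O4. C7 and C2 end up with four different substituents each: bromine, hydrogen, C1 and C2 on C7, and the cyclopropyl group, hydrogen, O4 and C7 on C2. Both are drawn as stereocentres in the product. The bromine stays on C7 and the cyclopropyl group stays on C2, with its three-membered ring intact, so neither substituent is among the bonds that change. Every atom of both partners is found in the product, and nothing leaves. How high is the barrier on the way to this ring?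

Energies are electronic, at B3LYP-D3(BJ)/def2-SVP; the barrier is counted from the complex of the two partners; each number in a solvent rests on single points at the gas-phase geometries and is set against the gas phase; 0.5 kcal/mol or less counts as about the same. The calculation finds a barrier of 20.3 kcal/mol in the gas phase. The conductor-like model lowers the barrier by 4.6 kcal/mol in acetonitrile and lowers it by 2.3 kcal/mol in toluene. SMD lowers the barrier by 5.3 kcal/mol in acetonitrile and lowers it by 2.6 kcal/mol in toluene. For acetonitrile SMD leaves the barrier 0.7 kcal/mol below the conductor-like model's, the larger of the two gaps between the models. Charges are IAO charges. The labelled atoms are the ketene carbons C1 and C7, the aldehyde carbon C2 and the aldehyde oxygen O4, and at them C7-C2 forms, C1-O4 forms, C7-C1 drops to a single bond and C2-O4 drops to a single bond. Signs aside, the labelled atoms bear 0.13 e less charge at the transition state than at the reactant end of the path. In every 100 steps computed alike whose labelled atoms bear over 0.10 e less charge, signs aside, at the transition state, acetonitrile in the conductor-like model lowers the barrier in 31, raises it in 32 and leaves it about the same in 37: this step belongs to the 31 with the lower barrier; in SMD acetonitrile lowers this step's barrier.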